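The bonds to be made and broken stand in `CC[S@@:2](=O)C1CCC1.C[C:4](=[O:8])[O:7][OH:9]>>CC[S@@:2](=O)(C1CCC1)=[O:9].C[C:4]([OH:8])=[O:7]`: S2-O9 and H9-O8 have to form, and O9-H9 and O9-O7 have to break. As drawn, from left to right, this step is an oxidation of a sulfoxide to a sulfone by a peracid. The sulfoxide, `CC[S@@:2](=O)C1CCC1`, has its reacting centre at S2. This sulfur carries an ethyl group, a cyclobutyl group and one doubly bonded oxygen atom, and it is drawn with a defined configuration. The cyclobutyl group is a ring of four carbon atoms, attached through one ring carbon. The neighbours of S2 on the carbon side are therefore the methylene carbon of the ethyl group and that ring carbon. The peracid, `C[C:4](=[O:8])[O:7][OH:9]`, is a chain of named atoms. C4 bears a methyl group, the doubly bonded oxygen O8 and the singly bonded oxygen O7. O7 is joined to O9, and O9 carries the hydrogen H9.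

The atom that changes partners entirely is O9. It is bound to O7 and to H9 in the peracid, and O9-O7 and O9-H9 both break. Its one new partner is the sulfur: S2-O9 forms, and O9 is drawn doubly bonded to S2 in the sulfone, `CC[S:2](=O)(=[O:9])C1CCC1`. In that product S2 bears the ethyl group, the cyclobutyl group and two oxygen atoms drawn alike, and the plain structure carries no configuration mark at sulfur. H9 passes from O9 to O8 through the new H9-O8 bond, and of all the hydrogens in the two molecules, H9 alone changes its partner.

The acid end of the peracid exchanges the roles of its two oxygens. C4-O8 drops to a single bond, and O7-C4 rises to a double bond. O8, the carbonyl oxygen of the peracid, becomes the hydroxyl oxygen of acetic acid, `C[C:4](=[O:7])[OH:8]`, and O7, once part of the peroxide chain, becomes its carbonyl oxygen. The methyl group stays on C4 throughout. The ethyl and cyclobutyl groups stay on S2, and the oxygen already on S2 stays there as well. Counted from the complex of the two partners, the energies are electronic, at B3LYP-D3(BJ)/def2-SVP in the gas phase; how far a bond has come is measured by the share made of its change in Wiberg bond order from end to end of the path. The step has a barrier of 11.1 kcal/mol and a reaction energy of -64.6 kcal/mol. The saddle point has S2-O9 at 2.18 Å (bond order 0.31), H9-O8 at 1.70 Å (bond order 0.13), O9-H9 at 1.00 Å (bond order 0.73) and O9-O7 at 1.77 Å (bond order 0.54). On the mean the four forming and breaking bonds have come 21% of their way at the saddle point; the 47 steps of its class computed alike show a median of 24%, eight of ten between 21% and 26%: this step lies at the lower edge of that span, within a point of its end. Of these steps the half with a reaction energy of -64.1 kcal/mol or under has its saddle points at a median of 23%, the other half at 25%: 2 points apart, the more downhill half the less far along, but step by step the tie is weak (a correlation of +0.46 between reaction energy and progress; under +0.50): in this class the two halves do not part clearly; this step is of the more downhill half. Beside two other classes computed alike, from the most downhill on, each with its median reaction energy and the median of how far the bonds have come at its saddle points: this step's class, 47 steps: -64.1 kcal/mol, 24%; a 1,3-shift of boron from carbon to oxygen in an alpha-boryl ketone, 65 steps: -15.1 kcal/mol, 51%; a loss of dihydrogen from a five-membered ring (a 1,4-elimination across the ring), 189 steps: +10.5 kcal/mol, 47%. In this step's class the bonds have come within 3 points of the class's median in eight of ten or more of the steps: so much to allow for on a next step of the class. The def2-SVP basis is too small for the bonds of oxidised sulfur. B3LYP-D3(BJ)/def2-SVP puts this step's reaction energy too high: on the same geometries ωB97M-V/def2-TZVP gives -79.1 kcal/mol. At ωB97M-V/def2-TZVP the median reaction energy for this step's class would be about -78 kcal/mol in place of -64.1 kcal/mol.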